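`C=CC[N+:5](=[CH2:2])[O-:8].C[C:6](C=O)=[CH2:9]`

Notes to self, nitrone plus enal cycloaddition. The ring in which the bonds change has five atoms: C2, N5 and O8 from the nitrone `C=CC[N+:5](=[CH2:2])[O-:8]`, C9 and C6 from the alkene `C[C:6](C=O)=[CH2:9]`. In the nitrone, N5 carries the formal plus charge, the allyl group and the methylene C2; O8 carries the formal minus charge. In the alkene, C9 is the bare methylene end, and C6 bears the methyl group and the aldehyde group. The geometry at the saddle point is endo, with the enal s-cis.

Reading the product `C=CC[N:5]1[CH2:2][CH2:9][C@:6](C)(C=O)[O:8]1` against the reactants: C2-C9 forms and O8-C6 forms. C2-N5 drops to a single bond, and C9-C6 drops to a single bond as well. The result is a five-membered ring in the drawn product, with C6 as a new stereocentre that holds methyl, aldehyde, O8 and C9.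

Questions to carry along the path. Where in the stretch of bond change does the top of the energy curve sit? How high is it? Do the two new bonds close at the same pace, or does one run in front of the other?

Conventions, so that I do not mix things up when I reread this: the bond orders are of Wiberg's kind, in the IAO basis. And for energies, barriers are counted from the complex of the two partners; unless something else is named they are given in electronic energy, in the gas phase, at B3LYP-D3(BJ)/def2-SVP.

Start on the reactant side and look at the two gaps across the ring, carbon to carbon and oxygen to carbon. In the calculation, 26% into the stretch of the path in which the bonds change, the electronic energy at B3LYP-D3(BJ)/def2-SVP in the gas phase stands at 7.3 kcal/mol above the complex of the two partners; C2-C9 is 2.25 Å long (bond order 0.28), O8-C6 is 2.46 Å long (0.12).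

Now the top. For its position, the transition state comes at 37% of the stretch of the path in which the bonds change. Its height comes out as an 8.3 kcal/mol barrier in electronic energy above the complex of the two partners at B3LYP-D3(BJ)/def2-SVP in the gas phase. A single point on the same geometry has a 12.4 kcal/mol barrier in electronic energy above the complex of the two partners at ωB97M-V/def2-TZVP//B3LYP-D3(BJ)/def2-SVP in the gas phase. Worth keeping both values side by side in my head when I quote this reaction.

What to look at next: the same two gaps, now on the product side of the top, and where the energy stands there. Computed, 49% into the stretch of the path in which the bonds change, the electronic energy at B3LYP-D3(BJ)/def2-SVP in the gas phase stands at 5.5 kcal/mol above the complex of the two partners; C2-C9 is 1.82 Å long (bond order 0.70), O8-C6 is 2.30 Å long (0.28).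

I also want the product end of the stretch, to see where the two bonds and the energy end up when the ring is closed. There, 100% into that stretch the energy stands at -13.9 kcal/mol; C2-C9 is 1.55 Å long (bond order 0.97), O8-C6 is 1.55 Å long (0.82).

That leaves the question of pace. Is there any stop on the way? On that, the path runs in one stage. As for the sequence of the two new bonds, along the path O8-C6 lags behind C2-C9.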